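Which bonds have to change in this step, and what margin do I keep on a further step of its class?

In `CC(C)C[C:3]([C:7](C)=[O:2])=[C:9]=[O:8].C[C:5]#[CH:10]>>CC(C)C[c:3]1[c:7](C)[o:2][cH:10][c:5](C)[c:9]1=[O:8]`, two bonds have to be made, O2-C10 and C9-C5, and no atom leaves either molecule. As drawn, from left to right, this step is a [4+2] cycloaddition of an alpha-oxoketene with an alkyne to a 4H-pyran-4-one.

Take the left-hand molecule as drawn. Its C3 is double-bonded to C9, and C9 is double-bonded to O8, which makes up the ketene unit. C3 also carries two groups: an acetyl group, made up of C7, its methyl group and O2, and an isobutyl group joined through its methylene carbon. The partner is propyne: a triple bond joins C5, which carries a methyl group, to the terminal carbon C10, which carries a hydrogen.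

The product is a single six-membered ring. Its atoms run O2, C10, C5, C9, C3, C7, and O2 is the ring oxygen. C9 is now a ring carbonyl carbon, with O8 outside the ring. The new O2-C10 bond joins the acetyl oxygen to the hydrogen-bearing end of the alkyne. The new C9-C5 bond joins the central ketene carbon to the methyl-bearing end. O2-C7 drops to a single bond, C3-C9 drops to a single bond, and C7-C3 rises to a double bond. C10-C5 drops from a triple to a double bond.

The two levels differ in how the energy is computed, not in the structures: the geometries are those of B3LYP-D3(BJ)/def2-SVP; electronic energies in the gas phase are used throughout; reaction energies are differences between the separate, relaxed molecules of the two sides. The reaction energy of this step is -57.5 kcal/mol at B3LYP/def2-SVP, -63.7 kcal/mol at B3LYP-D3(BJ)/def2-SVP: the reaction energy shifts by -6.2 kcal/mol. Among the 277 steps counted for this class, the median shift is -6.0 kcal/mol, with eight of ten between -7.2 kcal/mol and -4.8 kcal/mol; among those counted, this step lies inside that span. Given a further step of the class, the class's rule gives that step's reaction energy at B3LYP-D3(BJ)/def2-SVP as the one at B3LYP/def2-SVP less 6.0 kcal/mol, with a margin of 1.2 kcal/mol, as far as that span reaches from the median; the margin tells how well the one level can stand in for the other in this class, not how accurate either is. On this step: -57.5 kcal/mol less 6.0 kcal/mol gives -63.5 kcal/mol; the value computed at B3LYP-D3(BJ)/def2-SVP is -63.7 kcal/mol, a gap of 0.2 kcal/mol, inside the margin.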